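A: The bonds to make and break stand in this drawing: `C[C:3](=O)[N:7](C)[C:5](O)=[CH2:2]>>C[C:3](=O)[CH2:2]/[C:5](O)=[N:7]/C`. C3-C2 forms and N7-C3 breaks, with C3 and its oxygen and methyl group passing from N7 to C2. N7-C5 rises to a double bond and C5-C2 drops to a single bond.

B: And the groups that stay put?

A: The hydroxyl group stays on C5 and the methyl group stays on N7.

B: Which atoms make up the saddle point's reacting core?

A: C3, N7, C5 and C2: at the saddle point the reacting atoms form a ring of four atoms. That structure and the minima on both sides were optimised at B3LYP-D3(BJ)/def2-SVP. The levels M06-2X/def2-TZVP and ωB97M-V/def2-TZVP are single points on those geometries.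

B: A barrier is always a barrier at some level. What does going from the geometry's own level to each of the others do to this one, and how high is it at each?

A: Shifts come ahead of the heights. Unless something else is named, an energy here is an electronic energy at B3LYP-D3(BJ)/def2-SVP in the gas phase, and a barrier is counted from the minimum at the reactant end of the path. Take the two single points in turn. Set against B3LYP-D3(BJ)/def2-SVP, M06-2X/def2-TZVP//B3LYP-D3(BJ)/def2-SVP raises the barrier, counted from the minimum at the reactant end of the path, by 2.1 kcal/mol, both in electronic energy in the gas phase. The second single point brings its own shift: set against B3LYP-D3(BJ)/def2-SVP, ωB97M-V/def2-TZVP//B3LYP-D3(BJ)/def2-SVP moves the barrier, counted from the minimum at the reactant end of the path, by 0.5 kcal/mol, which counts as about the same, both in electronic energy in the gas phase.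

B: And the barriers themselves, in that order of levels?

A: Keeping the structures of the saddle point and of the minima on both sides as B3LYP-D3(BJ)/def2-SVP gave them, the barrier in electronic energy above the minimum at the reactant end of the path in the gas phase is 46.0 kcal/mol at B3LYP-D3(BJ)/def2-SVP, 48.1 kcal/mol at M06-2X/def2-TZVP and 46.5 kcal/mol at ωB97M-V/def2-TZVP.

B: Now the other end of the path. In the product, C2 is a methylene between C3 and C5. How does its minimum stand against the reactant's at each level?

A: The calculation gives a reaction energy of 3.5 kcal/mol in electronic energy between the minima at the two ends of the path at B3LYP-D3(BJ)/def2-SVP in the gas phase. Next comes a reaction energy of 2.6 kcal/mol in electronic energy between the minima at the two ends of the path at M06-2X/def2-TZVP//B3LYP-D3(BJ)/def2-SVP in the gas phase. The last entry is a reaction energy of 1.3 kcal/mol in electronic energy between the minima at the two ends of the path at ωB97M-V/def2-TZVP//B3LYP-D3(BJ)/def2-SVP in the gas phase.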